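The forecaster looked at `COC(=O)CC(C)(C)[CH:5]=[O+:8][BH3-:1]>>COC(=O)CC(C)(C)[CH2:5][O:8][BH2:1]` and pictured a boron already held on the carbonyl oxygen. I read the same drawing and commit to what it shows. On the left, B1 sits on O8 and carries three hydrogens, H1 among them. B1 bears a formal negative charge. O8 bears a formal positive charge. C5 is double-bonded to O8 and carries one hydrogen. Next to C5 stands a carbon with two methyl groups. Beyond it, a methylene group leads to the ester group. On the right, the former H1 sits on C5 and both formal charges are gone. O8 now links C5 and B1 by single bonds.

As drawn, from left to right, this step is a hydride shift from boron to carbon in the Lewis adduct of a borane and a carbonyl compound.

H1-C5 is the bond that forms. B1-H1 is the bond that breaks. The C5-O8 double bond drops to a single bond.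

Now I follow the forecast. The forecaster reasoned that C5 should hold the positive character of a carbonyl with boron on its oxygen. In the forecaster's view, boron would give up its negative charge as the hydride left. The forecaster reasoned that a charge-separated adduct would collapse into a neutral product. It argued that the oxygen lone pairs should further stabilise the trivalent boron of the product. The forecaster judged the two methyl groups next to C5 a minor matter. It reasoned that the borane would already be held close by the oxygen. The forecaster judged the ester group a spectator. The forecaster expected an early transition state because the step should run strongly downhill and C5 should already be activated by boron. It expected a low barrier for the same reason. The boron-hydrogen bond should be only slightly stretched from its normal length, and the new carbon-hydrogen bond should still be long.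

Now I turn to the calculation. How many stages lie between the two ends? The path has a single stage. The saddle point has a single imaginary frequency of 241i cm-1.

I take the forming bond. The path ends with H1-C5 at 1.10 Å at the product end of the path. The optimised structure has H1-C5 at 2.09 Å at the transition state. The forecast of 1.45 Å for H1-C5 is 0.64 Å shorter than the calculated value.

I go to the bond that breaks. The path opens with B1-H1 at 1.22 Å at the reactant end of the path. The saddle point has B1-H1 at 1.24 Å at the transition state. The forecast of 1.38 Å for B1-H1 is 0.14 Å longer than the calculated value.

Lengths are settled, so I move to electrons. Bond orders are Wiberg bond orders in the IAO basis and charges are IAO charges, at B3LYP-D3(BJ)/def2-SVP. How far have the bonds come at the saddle point? The computed structure holds an H1-C5 bond order of 0.06 at the transition state and a B1-H1 bond order of 0.88. Around the oxygen sit a C5-O8 bond order of 1.52 and a B1-O8 bond order of 0.54.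

I check the charges along the moving hydrogen's route. Boron appears as B1 with a charge of -0.25 e at the reactant end of the path and B1 with a charge of -0.20 e at the transition state. The hydrogen itself appears as H1 with a charge of -0.03 e at the reactant end of the path and H1 with a charge of -0.03 e at the transition state. The receiving carbon appears as C5 with a charge of 0.29 e at the reactant end of the path and C5 with a charge of 0.33 e at the transition state.

Now I count progress. H1-C5 has made 4% of its change in bond order. B1-H1 has made 9% of its change in bond order. On average the two forming and breaking bonds stand at 7% of their change in bond order. The saddle point has a synchronicity of 0.60 at the transition state. I look at the motion across the saddle. Of the stretching of the two forming and breaking bonds in the imaginary mode, H1-C5 makes up 99%. As for the position of the saddle point on the path, the blind forecast that the transition state would be early holds: the saddle point is early.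

Energies remain. Unless something else is named, an energy here is an electronic energy at ωB97M-V/def2-TZVP on geometries from B3LYP-D3(BJ)/def2-SVP in the gas phase, and a barrier is counted from the reactant at its lowest located minimum. The step as a whole comes with a -37.4 kcal/mol reaction energy in electronic energy between the separate, relaxed molecules of the two sides at ωB97M-V/def2-TZVP//B3LYP-D3(BJ)/def2-SVP in the gas phase. Now the climb. The calculation gives a barrier of 15.2 kcal/mol in electronic energy above the reactant at its lowest located minimum at ωB97M-V/def2-TZVP//B3LYP-D3(BJ)/def2-SVP in the gas phase. The blind forecast of 7.0 kcal/mol for the barrier in electronic energy above the reactant at its lowest located minimum at ωB97M-V/def2-TZVP//B3LYP-D3(BJ)/def2-SVP in the gas phase lies 8.2 kcal/mol under the calculated value.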